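I start with what is drawn. The diene is `Br[C:6]([CH:3]=[CH2:9])=[CH2:5]`. Bromine sits on C6, an inner carbon. C5 and C9 are the two methylene ends. The other molecule is `O=C/[CH:2]=[CH:8]/Cl`. C2 carries the aldehyde group, C8 carries chlorine.

Now the bonds. C9-C2 forms and C5-C8 forms. C9-C3, C6-C5 and C2-C8 each drop to a single bond. C3-C6 rises to a double bond. The result is `O=C[C@@H:2]1[CH2:9][CH:3]=[C:6](Br)[CH2:5][C@H:8]1Cl`, a ring of six carbons with bromine on the remaining double bond. At the transition state the reacting atoms form a ring of six, and the shape is exo, with the aldehyde carbonyl s-cis to the C2-C8 double bond.

How high is the climb? The forecaster reasoned that the aldehyde group makes the alkene a readier acceptor than a plain alkene. It thought that chlorine adds only a mild inductive pull, and that bromine on the diene should matter little. The forecaster expected a small cost for bringing the diene into its reactive shape. It expected the exo approach to cost somewhat more than an endo one would. For the reaction energy, the forecaster reasoned that two pi bonds are traded for two sigma bonds, and that this should release much energy. It thought that the halogens and the lost conjugation of the enal would take away only a small part.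

I need a convention before any energy: unless something else is named, an energy here is an electronic energy at ωB97M-V/def2-TZVP on geometries from B3LYP-D3(BJ)/def2-SVP in the gas phase, and a barrier is counted from the separated molecules. For the saddle point I get a barrier in electronic energy above the separated molecules at ωB97M-V/def2-TZVP//B3LYP-D3(BJ)/def2-SVP in the gas phase that comes to 18.6 kcal/mol. The blind forecast of 18.0 kcal/mol for the barrier in electronic energy above the separated molecules at ωB97M-V/def2-TZVP//B3LYP-D3(BJ)/def2-SVP in the gas phase was 0.6 kcal/mol too low, which counts as a hit.

On to the product side, where the calculation has a reaction energy in electronic energy between the separate, relaxed molecules of the two sides at ωB97M-V/def2-TZVP//B3LYP-D3(BJ)/def2-SVP in the gas phase that comes to -48.4 kcal/mol. For that energy, the blind forecast of -40.0 kcal/mol for the reaction energy in electronic energy between the separate, relaxed molecules of the two sides at ωB97M-V/def2-TZVP//B3LYP-D3(BJ)/def2-SVP in the gas phase was 8.4 kcal/mol too high.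

One saddle point, several levels. Keeping the structures of the saddle point and of the minima on both sides as B3LYP-D3(BJ)/def2-SVP gave them, the barrier in electronic energy above the separated molecules in the gas phase is 11.1 kcal/mol at B3LYP-D3(BJ)/def2-SVP, 15.5 kcal/mol at B3LYP-D3(BJ)/def2-TZVP, 14.0 kcal/mol at M06-2X/6-31G(d), 19.8 kcal/mol at ωB97X-D/def2-TZVP and 18.6 kcal/mol at ωB97M-V/def2-TZVP. I take the shifts one at a time. Set against B3LYP-D3(BJ)/def2-SVP, B3LYP-D3(BJ)/def2-TZVP//B3LYP-D3(BJ)/def2-SVP raises the barrier, counted from the separated molecules, by 4.4 kcal/mol, both in electronic energy in the gas phase. Next functional: set against B3LYP-D3(BJ)/def2-SVP, M06-2X/6-31G(d)//B3LYP-D3(BJ)/def2-SVP raises the barrier, counted from the separated molecules, by 2.9 kcal/mol, both in electronic energy in the gas phase. And then set against B3LYP-D3(BJ)/def2-SVP, ωB97X-D/def2-TZVP//B3LYP-D3(BJ)/def2-SVP raises the barrier, counted from the separated molecules, by 8.7 kcal/mol, both in electronic energy in the gas phase.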